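`COc1cccc(-c2cc[c:6](-[c:9]3[n:3][o:5][c:7](=O)[o:4]3)cn2)c1`

The bonds at stake are C6-N3, C6-C9, N3-O5 and C7-O4, and each of their atoms carries its label in the drawing: `COc1cccc(-c2cc[c:6](-[c:9]3[n:3][o:5][c:7](=O)[o:4]3)cn2)c1>>COc1cccc(-c2cc[c:6]([N:3]=[C:9]=[O:4])cn2)c1.O=[C:7]=[O:5]`. The starting material is a chain of three rings. At one end, a phenyl ring carries a methoxy group meta to its link to a pyridine ring. That link stands on the pyridine carbon next to the ring nitrogen. C6 is the pyridine carbon para to the link, and each of its two ring neighbours carries a hydrogen; one of these neighbours stands between C6 and the ring nitrogen. C6 bears C9, a member of a five-membered ring that runs from C9 through N3, O5, C7 and O4 and back to C9. In that ring, C9 has a double bond to N3 and a single bond to O4, and C7 carries a carbonyl oxygen outside the ring. In the reaction, C6 shifts from C9 to N3: C6-N3 forms and C6-C9 breaks. The five-membered ring opens at two places, where N3-O5 and C7-O4 break. O5-C7 rises to a double bond, and C7 departs with O5 and its carbonyl oxygen as carbon dioxide. C9-O4 rises to a double bond, and C6 now bears an isocyanate group through N3, with C9 between N3 and O4.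

For this reaction's class there is a card (the numbers of one class's reactions, counted together), made from 50 reactions that we computed ourselves; as drawn, each is a loss of carbon dioxide from a dioxazolone to an isocyanate (the Lossen type); these reactions all start from a 1,4,2-dioxazol-5-one whose position 3 bears a pyridin-3-yl ring with a group at its own position 6. The setting: electronic energy, ωB97M-V/def2-TZVP//B3LYP-D3(BJ)/def2-SVP, the gas phase; a barrier is measured from the minimum at the reactant end of the path. The barriers on the card centre on a median of 44.5 kcal/mol and, for eight of ten, stay between 44.1 kcal/mol and 45.0 kcal/mol. On its own members, one left out at a time, the card's estimate errs by 0.3 kcal/mol on the mean and stays within two kcal/mol for 100% of them. The other members' median gives this reaction 44.5 kcal/mol. 44.6 kcal/mol is the barrier from this reaction's own calculation. The range of eight in ten of the card's barriers has this one inside it. At 0.1 kcal/mol too low, the estimate's miss is smaller than the card's mean error of 0.3 kcal/mol. At the saddle point, the card has C6-N3 between 2.13 Å and 2.16 Å in eight of ten reactions and estimates 2.15 Å; calculated: 2.14 Å; the card has C6-C9 between 1.52 Å and 1.53 Å in eight of ten reactions and estimates 1.52 Å; calculated: 1.52 Å; the card has N3-O5 between 1.91 Å and 1.95 Å in eight of ten reactions and estimates 1.93 Å; calculated: 1.94 Å; the card has C7-O4 between 2.06 Å and 2.20 Å in eight of ten reactions and estimates 2.14 Å; calculated: 2.10 Å.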